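`C[C@:1]1([CH:8]=O)[CH:7]=[CH:4][CH:5]=[C:3]1c1ccc(Cl)cc1>>C[C:1]1=[CH:7][CH:4]=[CH:5][C@@:3]1(c1ccc(Cl)cc1)[CH:8]=O`

`C[C@@:1]1([CH:8]=O)[CH:7]=[CH:4][CH:5]=[C:3]1C1CCCC1>>C[C:1]1=[CH:7][CH:4]=[CH:5][C@:3]1(C1CCCC1)[CH:8]=O`

Read from left to right, both reactions drawn here are of one class: each is a [1,5]-sigmatropic shift of an acyl group around a cyclopentadiene ring.

Handedness aside, one change separates the two drawings: the group on C3. The 4-chlorophenyl member has a benzene ring there, attached through the carbon opposite the chlorine, and the cyclopentyl member has a saturated five-membered carbon ring. The rest of the two drawings is identical, except that the two members are drawn with opposite handedness, which does not affect the barriers.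

Each reactant is a substituted cyclopentadiene, a five-membered carbon ring with two double bonds. Ring order, for my own reference: C1, C7, C4, C5, C3, and back to C1. C1 is the saturated ring carbon and a stereocentre. It carries a methyl group and a formyl group, whose carbon is C8. The drawn double bonds are C7-C4 and C5-C3.

The bond changes are the same in both reactions. C8-C3 forms and C8-C1 breaks, so the formyl group ends up on the neighbouring ring carbon. In the drawn ring, C1-C7 rises to a double bond, C5-C4 rises to a double bond, C3-C5 drops to a single bond and C4-C7 drops to a single bond.

The varied group therefore sits directly on a reacting atom: C3 is the atom that gains the bond to C8.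

Each product is again a cyclopentadiene, an isomer of its reactant. Its saturated ring carbon and stereocentre is now C3, bearing the formyl group and the varied group, while the methyl group stays on C1, now a double-bonded ring carbon.

The two barriers have the same kind of zero: the reactant at its lowest located minimum; the geometries come from the gas phase for both media; the kind of energy and the level stay the same throughout: electronic energy, at B3LYP-D3(BJ)/def2-SVP; gaps of 1.0 kcal/mol or less are left uncalled. In the gas phase one finds a barrier of 17.0 kcal/mol for the 4-chlorophenyl member and of 13.8 kcal/mol for the cyclopentyl member, a gap of 3.2 kcal/mol with the cyclopentyl member as the lower. The barriers in a conductor-like polarizable continuum model of toluene are 17.4 kcal/mol for the 4-chlorophenyl member and 14.1 kcal/mol for the cyclopentyl member, a gap of 3.3 kcal/mol with the cyclopentyl member as the lower. The 4-chlorophenyl member's barrier moves by +0.4 kcal/mol from the gas phase to the conductor-like model of toluene, the cyclopentyl member's by +0.3 kcal/mol; with its sign, as the cyclopentyl member's barrier less the 4-chlorophenyl member's, the gap reads -3.2 kcal/mol and then -3.3 kcal/mol: a move of 0.1 kcal/mol. Among 119 counted pairs that 98 reactions of the class form, a single barrier moves by a median of 0.2 kcal/mol, the gap of a pair by a median of 0.1 kcal/mol, signs left aside; eight of ten gaps stay within 0.3 kcal/mol; taken over the 33 pairs whose gap is called in the gas phase: the same order in the conductor-like model of toluene in 29, the other order in none, too close to call in 4; this pair is among those counted. With a further pair of the class in view, the estimate of the gap in the conductor-like model of toluene is the gap in the gas phase, to within 0.3 kcal/mol in eight cases of ten; a single barrier is another matter: its median move, 0.2 kcal/mol, is at least twice the gap's, 0.1 kcal/mol; what is counted is what the change of medium does to a pair's gap, not the error of the continuum model. For this pair the gap's move is 0.1 kcal/mol: within the 0.3 kcal/mol that covers eight cases of ten; the pair's order holds: the cyclopentyl member has the lower barrier in the gas phase and in the conductor-like model of toluene.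

How often such an estimate holds was counted on some computed cases of the class; for further cases it may hold less often.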